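In `C[n:4]1[n:9][c:7](-c2c(F)c(F)c(F)c(F)c2F)[o:8][c:3]1=O>>C[N-:4][N+:9]#[C:7]c1c(F)c(F)c(F)c(F)c1F.O=[C:3]=[O:8]`, no bond has to be made between atoms that are apart in the reactant, and the bonds to be broken are C7-O8 and N4-C3. The step drawn here, read from left to right, is a loss of carbon dioxide from a 1,3,4-oxadiazol-2(3H)-one to a nitrile imine. The reactant is a neutral five-membered ring, closed in the order N4, N9, C7, O8, C3 and back to N4. C3 is the carbonyl carbon of the ring: it carries an exocyclic oxygen and is bonded to the ring oxygen O8 and to the ring nitrogen N4. N4 carries a methyl group, and its neighbours in the ring are C3 and N9. N9 carries no substituent and is drawn with a double bond to C7. C7 carries a pentafluorophenyl group, and its neighbours in the ring are N9 and O8. Cleavage of C7-O8 and N4-C3 opens the ring at two places and divides it into two fragments. One fragment holds C3, O8 and the exocyclic oxygen: this is carbon dioxide, in which C3-O8 rises to a double bond. The other fragment is the open chain of N4, N9 and C7. In this chain, C7-N9 rises to a triple bond, and C7 bears the pentafluorophenyl group at its other end. N9 now bears the formal positive charge, and N4, with its methyl group, bears the formal negative charge. The N4-N9 link is drawn single on both sides. Geometries from B3LYP-D3(BJ)/def2-SVP; on them electronic energies in the gas phase, barriers from the reactant at its lowest located minimum. The barrier of this step: 52.8 kcal/mol at B3LYP/def2-SVP; 52.8 kcal/mol at B3LYP-D3(BJ)/def2-SVP; the move, 0.0 kcal/mol. Over 35 steps of the class, computed alike, that change has a median of +0.1 kcal/mol; its middle eight tenths run from -0.1 kcal/mol to +0.2 kcal/mol: this step lies inside that span. Between B3LYP/def2-SVP and B3LYP-D3(BJ)/def2-SVP the class's median move is small, +0.1 kcal/mol: on a next step of this class computed alike it is the allowance that counts: 0.2 kcal/mol around the barrier at B3LYP/def2-SVP with the median added, as in eight of ten or more of these steps. Tried on this step: 52.9 kcal/mol expected, 52.8 kcal/mol found at B3LYP-D3(BJ)/def2-SVP: off by 0.1 kcal/mol, inside the allowance.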